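I start with what is drawn. One partner is a bare chloride, `[Cl-:6]`. The other is `COC(=O)[CH2:7][Cl:5]`, a methyl ester with a chlorinated methylene group next to its carbonyl carbon. C7 is that methylene carbon. It carries two hydrogens, the chlorine Cl5 and the carbonyl carbon of the ester group. Beyond the carbonyl sits the methoxy group, and none of its atoms takes part.

Now the products. I get `COC(=O)[CH2:7][Cl:6]` and `[Cl-:5]`. The skeleton is the same molecule again, only the chlorine on C7 has another label. So the bookkeeping is short. Cl6-C7 forms. C7-Cl5 breaks. Nothing else in the drawing changes, and the negative charge passes from one chlorine to the other. Reactant side and product side are the same pair of species with the labels exchanged.

What do I want to know? Where on the path does the transition state lie? Do the two bonds change in one go or in separate stages? How long is each bond on the way, and how high does the energy stand there? How high is the barrier?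

Before I look at any bond order I fix the terms: the charges are IAO charges and the bond orders are of Wiberg's kind, in the IAO basis. Before any energy I fix the convention too: what follows is electronic energy at B3LYP-D3(BJ)/ma-def2-SVP (with p functions on hydrogen) in a conductor-like polarizable continuum model of acetonitrile wherever nothing else is named, with each barrier counted from the complex of the two partners; the geometries were optimised in that medium too.

I walk from the reactant end. The thing to watch is C7 between its two chlorines: the distance to each, and the bond order of each. I pick a point on the way up to the top. 23% into the stretch of the path in which the bonds change, the electronic energy at B3LYP-D3(BJ)/ma-def2-SVP (with p functions on hydrogen) in a conductor-like polarizable continuum model of acetonitrile stands at 9.8 kcal/mol above the complex of the two partners; Cl6-C7 is 2.63 Å long (bond order 0.15), C7-Cl5 is 2.10 Å long (0.73).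

Next I ask for the shape of the whole change. On that, along the path the bonds change in one stage. For each bond I also want the place where its change reaches the midpoint. For the new bond, Cl6-C7 is half changed at 55% of the stretch of the path in which the bonds change. For the old one, C7-Cl5 is half changed at 45% of that stretch.

Now the top itself. Where is it? In the calculation the transition state comes at 50% of that stretch. As for its character, judged by how far the bond changes have come, the transition state is central.

How high is it? The path's own level gives a 14.6 kcal/mol barrier in electronic energy above the complex of the two partners at B3LYP-D3(BJ)/ma-def2-SVP (with p functions on hydrogen) in a conductor-like polarizable continuum model of acetonitrile. A single point on the same geometry gives a 19.9 kcal/mol barrier in electronic energy above the complex of the two partners at ωB97M-V/def2-TZVP//B3LYP-D3(BJ)/ma-def2-SVP (with p functions on hydrogen) in a conductor-like polarizable continuum model of acetonitrile.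

I go on to the product end. What remains to look at is again C7 and its two chlorines, now with Cl5 on the way out. How long is each contact there, and where does the energy stand? 99% into the stretch of the path in which the bonds change, the electronic energy at B3LYP-D3(BJ)/ma-def2-SVP (with p functions on hydrogen) in a conductor-like polarizable continuum model of acetonitrile stands at 3.5 kcal/mol above the complex of the two partners; Cl6-C7 is 1.88 Å long (bond order 0.90), C7-Cl5 is 2.84 Å long (0.05).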